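Looking at `C/N=[C:7](\C)[N+:1]([NH-:2])=[C:6](C)C>>C/N=[C:7](\C)[NH:2][N:1]=[C:6](C)C`, the forecaster thought this was a shift of carbon C7 from N1 across to N2. Read the drawing the way you read any scheme. N1 carries the positive charge, has its double bond to C6 and holds both C7 and N2. N2 carries the negative charge and one hydrogen. C7 bears a methyl group and a methylimino group, and C6 bears two methyl groups. On the right-hand side no formal charge is left. The bond N2-C7 forms, the bond C7-N1 breaks, and N1 stays joined to N2.

The forecaster reasoned that cancelling two neighbouring formal charges should release a great deal of energy. It expected a strongly downhill step. The forecaster pictured a bridged arrangement at the top of the climb, with C7 spanning N1 and N2 and the nitrogen-nitrogen bond staying intact. The forecaster argued that the lone pair on the imine nitrogen could feed C7 during the move. The forecaster judged that C7 would tolerate the bridged position well. N2 was thought to be a strong nucleophile already parked beside C7. The forecaster concluded that little reorganisation would be needed to begin making the new bond. Reaching the bridged geometry should still cost something, so the barrier was expected to be real but manageable. With that much energy to give back and the atoms so close, the transition state should come early. The forecaster expected C7-N1 to be stretched only somewhat from a normal single bond at that point. It expected N2-C7 to be still long.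

Now to the calculation. The ground rules for the energies come first: the level is ωB97M-V/def2-TZVP//B3LYP-D3(BJ)/def2-SVP in the gas phase and the energies are given in electronic energy, unless something else is named; a barrier is counted from the minimum at the reactant end of the path. Over the whole step the calculation arrives at a reaction energy of -35.4 kcal/mol in electronic energy between the minima at the two ends of the path at ωB97M-V/def2-TZVP//B3LYP-D3(BJ)/def2-SVP in the gas phase. Next comes the climb that a chemist has to pay for: with the saddle point and the minima on both sides kept as optimised at B3LYP-D3(BJ)/def2-SVP, the barrier in electronic energy above the minimum at the reactant end of the path in the gas phase comes to 29.8 kcal/mol at B3LYP-D3(BJ)/def2-SVP, 29.1 kcal/mol at M06-2X/def2-TZVP and 29.3 kcal/mol at ωB97M-V/def2-TZVP. The blind forecast of 22.0 kcal/mol for the barrier in electronic energy above the minimum at the reactant end of the path at ωB97M-V/def2-TZVP//B3LYP-D3(BJ)/def2-SVP in the gas phase was 7.3 kcal/mol too low.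

The geometry is the next thing to check, starting with the bond that goes. The optimised structures have C7-N1 at 1.47 Å at the reactant end of the path and then C7-N1 at 1.52 Å at the transition state. The forecast of 1.68 Å for C7-N1 was 0.16 Å too long.

The new bond deserves the same look. Here the optimised structure shows N2-C7 at 1.71 Å. The forecast of 1.92 Å for N2-C7 was 0.21 Å too long. The path closes with N2-C7 at 1.39 Å at the product end of the path. Set side by side, C7-N1 at the transition state, 1.52 Å, is shorter than N2-C7, 1.71 Å.

Bond orders are what a chemist wants to see after distances, and one note on terms goes with them: by bond order is meant the Wiberg bond order in the IAO basis, by charge the IAO charge, at B3LYP-D3(BJ)/def2-SVP. The three bonds in play carry a bond order of 0.55 for N2-C7 at the transition state, a bond order of 0.73 for C7-N1 and a bond order of 1.56 for C6-N1.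

The charges on the two nitrogens are worth a look too. The path starts with a charge of -0.56 e on N2 at the reactant end of the path and reaches a charge of -0.40 e on N2 at the transition state. The other nitrogen goes with a charge of 0.13 e on N1 at the reactant end of the path and then a charge of 0.00 e on N1 at the transition state.

How far has each bond got? N2-C7 stands at 49% of its change in bond order, and C7-N1 stands at 20% of its change in bond order. On average the two forming and breaking bonds stand at 34% of their change in bond order, alongside a synchronicity of 0.58 at the transition state. N2-C7 is further along than C7-N1 at the transition state. The blind forecast that the transition state would be early holds: this is an early transition state.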